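In `C[C:9]#[CH:4].C1CC([S:7][OH:8])C1>>C[C:9](=[CH2:4])[S@:7](C1CCC1)=[O:8]`, the bonds to be made are C4-H8 and C9-S7, and the bond to be broken is O8-H8. The step drawn here, read from left to right, is a syn addition of a sulfenic acid to an alkyne over five centres, giving the vinyl sulfoxide. The alkyne is propyne, `C[C:9]#[CH:4]`: C4 is its terminal carbon and bears one hydrogen, and C9 is its internal carbon and bears the methyl group. The partner, `C1CC([S:7][OH:8])C1`, is cyclobutanesulfenic acid: S7 is bonded to a carbon of the four-membered ring and to O8, and O8 carries H8. In the product, `C[C:9](=[CH2:4])[S@:7](C1CCC1)=[O:8]`, C4-C9 is drawn as a double bond where the alkyne has a triple bond. C4 is a methylene end that bears the former H8 and its original hydrogen, and C9 now bears S7. S7 is a sulfoxide sulfur, bonded to the ring carbon, to C9 and, by a drawn double bond, to O8, which carries no hydrogen. The class here is one where two molecules meet at the saddle point; the barriers stand above the separated molecules, and B3LYP-D3(BJ)/def2-SVP supplied energies, geometries and harmonic frequencies, for ideal gases at 298.15 K, 1 atm each. To the electronic barrier are added the changes in zero-point energy and thermal enthalpy and the entropy term, which is minus the temperature times the change in entropy. In electronic energy the barrier is 7.6 kcal/mol, in free energy 17.6 kcal/mol: this step's correction comes to +10.0 kcal/mol. By itself the entropy term is +12.1 kcal/mol: two molecules that moved freely are one unit at the saddle point, and that motion is now vibration. Counted over 338 of the class's steps, the correction has a median of +10.7 kcal/mol; the middle four fifths reach from +9.4 kcal/mol to +12.2 kcal/mol; the step told here lies inside that range. Add 10.7 kcal/mol to a further step's electronic barrier to estimate its barrier in free energy; of the class's counted steps at least four in five lay within the margin, 1.5 kcal/mol. Applied here the rule yields 18.3 kcal/mol, the calculation 17.6 kcal/mol; that leaves 0.7 kcal/mol, which is inside the margin.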